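`C[C:8](=[CH2:3])[O:5][CH2:6][C:9]#[C:7]c1ccoc1`

On the left of the arrow, a methyl group and the methylene end C3 sit on C8, and the ether oxygen O5 joins C8 to the methylene carbon C6. C6 stands next to the alkyne carbon C9, and a furan ring sits on the other alkyne carbon, C7. The step as drawn is `C[C:8](=[CH2:3])[O:5][CH2:6][C:9]#[C:7]c1ccoc1>>C[C:8]([CH2:3][C:7](c1ccoc1)=[C:9]=[CH2:6])=[O:5]`.

C3-C7 forms and O5-C6 breaks. C8-O5 rises to a double bond and C3-C8 drops to a single bond, so a ketone carbonyl stands at C8 on the right. C7, C9 and C6 make up an allene there, with the furan ring on C7. The step drawn here, read from left to right, is a propargyl Claisen-type [3,3]-sigmatropic rearrangement to an allene.

From these structures one would expect one pericyclic passage with no intermediate. The forecaster pictured a single saddle on a path of one stage. The forecaster reasoned that the alkyne would make the climb more demanding, and that the strong carbonyl forming at C8 would offset this. The forecaster reasoned that the methyl group on C8 and the furan ring on C7 should each ease the barrier. From these points it guessed a value for the barrier.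

The forecaster argued that O5-C6 would change earlier than C3-C7. It reasoned that carbonyl formation should drive the cleavage, and that C7 would be a poor acceptor until O5 began to let go. It expected an early transition state because the step should release energy.

For the energies, what follows is electronic energy at B3LYP-D3(BJ)/def2-SVP in the gas phase, with each barrier counted from the minimum at the reactant end of the path, wherever nothing else is named. The charges are IAO charges and the bond orders are of Wiberg's kind, in the IAO basis. The atoms to watch are the pairs in C3-C7 and O5-C6: at 1% of the stretch of the path in which the bonds change, the electronic energy at B3LYP-D3(BJ)/def2-SVP in the gas phase is 13.5 kcal/mol above the minimum at the reactant end of the path, with C3-C7 at 2.65 Å (bond order 0.04), O5-C6 at 1.46 Å (0.89).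

Where does the transition state lie? The transition state lies at 42% of the stretch of the path in which the bonds change. The blind forecast that the transition state would be early holds: judged by how far the bond changes have come, the transition state is early.

How high is the climb? The calculation finds a barrier that comes to 29.5 kcal/mol above the minimum at the reactant end of the path, in electronic energy at ωB97M-V/def2-TZVP//B3LYP-D3(BJ)/def2-SVP in the gas phase. Beside it stands a barrier that comes to 25.3 kcal/mol above the minimum at the reactant end of the path, in electronic energy at B3LYP-D3(BJ)/def2-SVP in the gas phase. The blind forecast of 27.0 kcal/mol for the barrier in electronic energy above the minimum at the reactant end of the path at B3LYP-D3(BJ)/def2-SVP in the gas phase lies 1.7 kcal/mol over the calculated value and counts as a hit.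

Do C3-C7 and O5-C6 change together or one after the other? C3-C7 reaches half of its change at 51% of the stretch of the path in which the bonds change, and O5-C6 reaches half of its change at 47% of that stretch. The blind forecast that O5-C6 would change before C3-C7 along the path stays open: the calculation does not settle it.

How many stages does the path have? The forecast that the path would run in one stage holds: the path has a single stage.

Beyond the saddle the eye returns to C3-C7 and O5-C6: at 98% of the stretch of the path in which the bonds change, the electronic energy at B3LYP-D3(BJ)/def2-SVP in the gas phase is 6.8 kcal/mol below the minimum at the reactant end of the path, with C3-C7 at 1.59 Å (bond order 0.92), O5-C6 at 2.35 Å (0.04).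

From the point at 98% of that stretch the energy has 18.4 kcal/mol yet to fall to the minimum at the product end of the path. The calculation gives a reaction energy that comes to -25.2 kcal/mol between the minima at the two ends of the path, in electronic energy at B3LYP-D3(BJ)/def2-SVP in the gas phase.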